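`Fc1ccccc1[C:4]1=[CH:3][CH2:7][N:5]=[N:2][CH2:8]1`

Notes for later: a six-membered ring that gives up its nitrogen. Start with what sits where. C4 carries an ortho-fluorophenyl group and is joined by a ring double bond to C3, which bears one hydrogen. C7 and C8 are both methylene groups, and each links a ring carbon to one end of the azo unit: C7 sits between C3 and N5, C8 between C4 and N2. N2 and N5 are joined by a double bond. So the ring as drawn holds four carbons and two nitrogens, and the aryl group stands on the alkene carbon next to C8.

The reaction as drawn: `Fc1ccccc1[C:4]1=[CH:3][CH2:7][N:5]=[N:2][CH2:8]1>>Fc1ccccc1[C:4]([CH:3]=[CH2:7])=[CH2:8].[N:5]#[N:2]`.

Across the arrow the ring is gone. One product is dinitrogen, `[N:5]#[N:2]`, and the other is the open diene `[CH2:7]=[CH:3][C:4](=[CH2:8])c1ccccc1F`. Both carbon-nitrogen bonds of the ring must break: C7-N5 breaks and C8-N2 breaks. N2-N5 rises to a triple bond and leaves as the small molecule. What remains is a four-carbon chain, C7, C3, C4, C8. In it C7-C3 rises to a double bond, C4-C8 rises to a double bond, and C3-C4 drops to a single bond. The chain has two methylene ends, and the aryl group stays on C4, now an inner carbon of the diene. Every bond that changes joins atoms already bonded in the ring. How high is the saddle point of this step?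

Each number in a solvent rests on single points at the gas-phase geometries, in electronic energy at B3LYP-D3(BJ)/def2-SVP, and is set against the gas phase; the barrier is counted from the minimum at the reactant end of the path; up to 0.5 kcal/mol counts as about the same. For the loss of nitrogen from this ring, the calculation finds a barrier of 10.2 kcal/mol in the gas phase. The conductor-like model raises the barrier by 1.9 kcal/mol in acetonitrile and raises it by 1.1 kcal/mol in toluene. SMD raises the barrier by 2.7 kcal/mol in acetonitrile and raises it by 1.7 kcal/mol in toluene. For acetonitrile SMD leaves the barrier 0.8 kcal/mol above the conductor-like model's, the larger of the two gaps between the models. The fluorine stands on the aryl ring, outside the six ring atoms that carry the bond changes. The charges are IAO charges. The labelled atoms are the six ring atoms as drawn, the carbons C3, C4, C7 and C8 and the nitrogens N2 and N5; at them C7-N5 and C8-N2 break, C7-C3 and C4-C8 rise to double bonds, N2-N5 rises to a triple bond, and C3-C4 drops to a single bond. At the transition state the labelled atoms bear about as much charge, signs aside, as at the reactant end of the path. In every 100 steps computed alike whose labelled atoms bear about as much charge, signs aside, at the transition state, acetonitrile in the conductor-like model lowers the barrier in 48, raises it in 17 and leaves it about the same in 35: this step belongs to the 17 with the higher barrier; in SMD acetonitrile raises this step's barrier.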